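Look at the groups around the reacting atoms in `FC(F)(F)[C:6]#[N+:2][S-:4].FC(F)(F)/[N:3]=[CH:9]/c1ccccc1>>FC(F)(F)[C:6]1=[N:2][S:4][N:3](C(F)(F)F)[C@@H:9]1c1ccccc1`. In the left-hand partner, C6 carries a trifluoromethyl group and is triply bonded to N2, and N2 holds S4 at the end of the chain. N2 bears the formal positive charge, S4 the formal negative one. In the imine, C9 carries a phenyl group and one hydrogen, while N3, double-bonded to C9, carries a second trifluoromethyl group. What must happen to these atoms? Two bonds form, C6-C9 and S4-N3, and a five-membered ring closes through C6, N2, S4, N3 and C9. C9-N3 drops to a single bond, and C6-N2, drawn triple on the left, stands double on the right.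

As drawn, from left to right, this step is a 1,3-dipolar cycloaddition of a nitrile sulfide to an imine. This way round is computed here as a rival to the other one; whether partners of these two kinds take it in an experiment is not said here.

What is still open for you? How high is the climb to the saddle point, and what energy lies between the two sides of the step? And how far do those numbers differ from one level to another? The saddle point and the minima on both sides were optimised at B3LYP-D3(BJ)/def2-SVP in gas phase, and every other level you meet here is a single point on those geometries.

Energies are given in electronic energy at B3LYP-D3(BJ)/def2-SVP in the gas phase, unless something else is named, and a barrier is counted from the separated molecules. The calculation gives a barrier in electronic energy above the separated molecules at B3LYP-D3(BJ)/def2-SVP in the gas phase that comes to 4.5 kcal/mol. Between the two sides of the step stands a reaction energy in electronic energy between the separate, relaxed molecules of the two sides at B3LYP-D3(BJ)/def2-SVP in the gas phase that comes to -31.4 kcal/mol.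

Now leave every structure alone and change the level. What does PBE0-D3(BJ)/def2-SVP say about this saddle point? You get a barrier in electronic energy above the separated molecules at PBE0-D3(BJ)/def2-SVP//B3LYP-D3(BJ)/def2-SVP in the gas phase that comes to 3.6 kcal/mol. For the whole step it has a reaction energy in electronic energy between the separate, relaxed molecules of the two sides at PBE0-D3(BJ)/def2-SVP//B3LYP-D3(BJ)/def2-SVP in the gas phase that comes to -39.6 kcal/mol. How far apart are these two barriers? Going from B3LYP-D3(BJ)/def2-SVP to PBE0-D3(BJ)/def2-SVP//B3LYP-D3(BJ)/def2-SVP, in electronic energy in the gas phase, moves the barrier, counted from the separated molecules, by 0.9 kcal/mol, which counts as about the same.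

Which level comes next? Stay with the same basis set and take ωB97X-D/def2-SVP. The saddle point now stands at a barrier in electronic energy above the separated molecules at ωB97X-D/def2-SVP//B3LYP-D3(BJ)/def2-SVP in the gas phase that comes to 8.0 kcal/mol. The step as a whole comes with a reaction energy in electronic energy between the separate, relaxed molecules of the two sides at ωB97X-D/def2-SVP//B3LYP-D3(BJ)/def2-SVP in the gas phase that comes to -38.9 kcal/mol. And the distance from where you began? Going from B3LYP-D3(BJ)/def2-SVP to ωB97X-D/def2-SVP//B3LYP-D3(BJ)/def2-SVP, in electronic energy in the gas phase, raises the barrier, counted from the separated molecules, by 3.5 kcal/mol.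

One level remains, and its basis set is a different one. For the saddle point you find a barrier in electronic energy above the separated molecules at ωB97M-V/def2-TZVP//B3LYP-D3(BJ)/def2-SVP in the gas phase that comes to 8.5 kcal/mol. The two sides of the step are separated by a reaction energy in electronic energy between the separate, relaxed molecules of the two sides at ωB97M-V/def2-TZVP//B3LYP-D3(BJ)/def2-SVP in the gas phase that comes to -42.4 kcal/mol. What is the shift this time? Going from B3LYP-D3(BJ)/def2-SVP to ωB97M-V/def2-TZVP//B3LYP-D3(BJ)/def2-SVP, in electronic energy in the gas phase, raises the barrier, counted from the separated molecules, by 4.0 kcal/mol.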